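Two bonds have to break in `O=[C:1]1[CH2:4][C:3](c2ccco2)=[CH:6][C@H:8](c2ccccc2)[O:2]1>>O=[C:1]=[O:2].c1ccc(/[CH:8]=[CH:6]\[C:3](c2ccco2)=[CH2:4])cc1`: C4-C1 and C8-O2. What happens to the bonds that stay? C4-C3 rises to a double bond, C6-C8 rises to a double bond, O2-C1 rises to a double bond, and C3-C6 drops to a single bond. The ring as drawn has six members, and you can see it open into two molecules: carbon dioxide, which holds C1 and O2, and a diene with the phenyl group on C8 and the furan ring on C3. The step drawn here, read from left to right, is a retro-hetero-Diels-Alder loss of carbon dioxide from a 3,6-dihydro-2-pyranone to a diene.

The saddle point and the minima on both sides were optimised at B3LYP-D3(BJ)/def2-SVP in the gas phase, and every other level you meet here is a single point on those geometries. So ask yourself two questions. How high is the barrier at each level? And how far does each level stand from the geometry's own?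

For the energies, unless something else is named, an energy here is an electronic energy at B3LYP-D3(BJ)/def2-SVP in the gas phase, and a barrier is counted from the reactant at its lowest located minimum. At the geometry's own level, the calculation gives a 34.6 kcal/mol barrier in electronic energy above the reactant at its lowest located minimum at B3LYP-D3(BJ)/def2-SVP in the gas phase. Now go through the other levels in order. Begin with the level that keeps the same basis set and leaves out the dispersion term. There you find a 35.8 kcal/mol barrier in electronic energy above the reactant at its lowest located minimum at B3LYP/def2-SVP//B3LYP-D3(BJ)/def2-SVP in the gas phase. Swap the basis set next, and you have a 34.3 kcal/mol barrier in electronic energy above the reactant at its lowest located minimum at B3LYP/6-31G(d)//B3LYP-D3(BJ)/def2-SVP in the gas phase. Put the dispersion term back on that basis set, and the saddle point stands at a 33.0 kcal/mol barrier in electronic energy above the reactant at its lowest located minimum at B3LYP-D3(BJ)/6-31G(d)//B3LYP-D3(BJ)/def2-SVP in the gas phase. A third basis set, with the dispersion term kept, brings a 31.1 kcal/mol barrier in electronic energy above the reactant at its lowest located minimum at B3LYP-D3(BJ)/def2-TZVP//B3LYP-D3(BJ)/def2-SVP in the gas phase. That same basis set with another functional brings a 40.6 kcal/mol barrier in electronic energy above the reactant at its lowest located minimum at ωB97X-D/def2-TZVP//B3LYP-D3(BJ)/def2-SVP in the gas phase.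

What about the two ends of the step? Take the levels in the same order. The geometry's own level has a reaction energy of 4.4 kcal/mol in electronic energy between the separate, relaxed molecules of the two sides at B3LYP-D3(BJ)/def2-SVP in the gas phase. Next comes a reaction energy of 1.4 kcal/mol in electronic energy between the separate, relaxed molecules of the two sides at B3LYP/def2-SVP//B3LYP-D3(BJ)/def2-SVP in the gas phase. After that you have a reaction energy of 2.3 kcal/mol in electronic energy between the separate, relaxed molecules of the two sides at B3LYP/6-31G(d)//B3LYP-D3(BJ)/def2-SVP in the gas phase. The following level has a reaction energy of 5.2 kcal/mol in electronic energy between the separate, relaxed molecules of the two sides at B3LYP-D3(BJ)/6-31G(d)//B3LYP-D3(BJ)/def2-SVP in the gas phase. Then you reach a reaction energy of -2.2 kcal/mol in electronic energy between the separate, relaxed molecules of the two sides at B3LYP-D3(BJ)/def2-TZVP//B3LYP-D3(BJ)/def2-SVP in the gas phase. The final entry is a reaction energy of 2.0 kcal/mol in electronic energy between the separate, relaxed molecules of the two sides at ωB97X-D/def2-TZVP//B3LYP-D3(BJ)/def2-SVP in the gas phase.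

Now set the barriers against the geometry's own level, one at a time. What does the dispersion term do here? At B3LYP-D3(BJ)/def2-SVP, in electronic energy, the D3(BJ) dispersion term lowers the barrier, counted from the reactant at its lowest located minimum, by 1.2 kcal/mol. And the change of basis set? Here, in electronic energy in the gas phase, the change from B3LYP-D3(BJ)/def2-SVP to B3LYP/6-31G(d)//B3LYP-D3(BJ)/def2-SVP moves the barrier, counted from the reactant at its lowest located minimum, by 0.3 kcal/mol, which counts as about the same (this shift includes the effect of dropping the dispersion correction). With the dispersion term kept on that basis set, in electronic energy in the gas phase, the change from B3LYP-D3(BJ)/def2-SVP to B3LYP-D3(BJ)/6-31G(d)//B3LYP-D3(BJ)/def2-SVP lowers the barrier, counted from the reactant at its lowest located minimum, by 1.5 kcal/mol. On the third basis set, in electronic energy in the gas phase, the change from B3LYP-D3(BJ)/def2-SVP to B3LYP-D3(BJ)/def2-TZVP//B3LYP-D3(BJ)/def2-SVP lowers the barrier, counted from the reactant at its lowest located minimum, by 3.5 kcal/mol. And for the final level, in electronic energy in the gas phase, the change from B3LYP-D3(BJ)/def2-SVP to ωB97X-D/def2-TZVP//B3LYP-D3(BJ)/def2-SVP raises the barrier, counted from the reactant at its lowest located minimum, by 6.1 kcal/mol.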